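Draw the two partners side by side, `CC[N+:9](=[CH2:5])[O-:3]` and `Fc1c(F)c(F)c([C:4]#[CH:7])c(F)c1F`, and look at what sits on each reacting atom. The partner with N9 is a nitrone: N9 carries an ethyl group, a formal plus charge and a double bond to C5, and O3 on the same nitrogen carries the formal minus charge. C5 is a bare methylene end with two hydrogens on it. The ethyl group stands one atom away from both C5 and O3. The other partner is a terminal alkyne: C7 carries a hydrogen, and C4 carries the pentafluorophenyl ring, with fluorine on all five free ring positions.

The two ends of the nitrone, C5 and O3, must each find one alkyne carbon, and there are two ways to pair them. On the substituted carbon at carbon path, C5-C4 forms and O3-C7 forms, giving `CC[N:9]1[CH2:5][C:4](c2c(F)c(F)c(F)c(F)c2F)=[CH:7][O:3]1`. On the substituted carbon at oxygen path, C5-C7 forms and O3-C4 forms, giving `CC[N:9]1[CH2:5][CH:7]=[C:4](c2c(F)c(F)c(F)c(F)c2F)[O:3]1`. In both products the C5-N9 double bond has gone to a single bond, the C4-C7 triple bond has gone to a double bond, and a new five-membered ring holds N9, O3, C4, C5 and C7. The pentafluorophenyl ring ends up on the carbon bonded to C5 in one product and on the carbon bonded to O3 in the other.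

Which pairing would a forecaster working from the structures alone pick? The forecaster reasoned that the carbon-carbon bond would run ahead of the carbon-oxygen bond at the transition state. It reasoned that the alkyne carbon still short of its new bond would then carry some cationic character. That carbon should be C4 when C5 bonds to C7, and the ring on C4 could spread the charge over itself. In the other orientation the same character would sit on bare C7 with nothing to help it. The forecaster thought that the fluorinated ring would make C7 more receptive to O3, and it judged that this pull would only narrow the gap. The forecaster expected that the substituted carbon at oxygen path would have the lower barrier.

Unless something else is named, an energy here is an electronic energy at ωB97M-V/def2-TZVP on geometries from B3LYP-D3(BJ)/def2-SVP in the gas phase and a barrier is counted from the separated molecules. The blind forecast that the substituted carbon at oxygen path would have the lower barrier does not hold: the barrier in electronic energy above the separated molecules at ωB97M-V/def2-TZVP//B3LYP-D3(BJ)/def2-SVP in the gas phase on the substituted carbon at carbon path, 11.2 kcal/mol, and that on the substituted carbon at oxygen path, 11.4 kcal/mol, are about the same.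

That leaves the transition states themselves, where the reacting atoms form a ring of five on both paths. Start with the orientation that puts C5 on C4 and O3 on C7. The optimised structure has 2.28 Å for C5-C4 and 1.95 Å for O3-C7 at the transition state of the substituted carbon at carbon path. How far have these two bonds come? The bond orders are of Wiberg's kind, in the IAO basis, at B3LYP-D3(BJ)/def2-SVP. C5-C4 has covered 29% of the way to its product bond order at the transition state of the substituted carbon at carbon path, and O3-C7 has covered 35% of the way to its product bond order. The forecast that the carbon-carbon bond would run ahead of the carbon-oxygen bond does not hold on this path.

Now the other orientation, with C5 on C7 and O3 on C4. Here the computed structure has 2.05 Å for C5-C7 and 2.33 Å for O3-C4 at the transition state of the substituted carbon at oxygen path. C5-C7 has covered 41% of the way to its product bond order, and O3-C4 has covered 21% of the way to its product bond order. C5-C7 is further along than O3-C4 at the transition state of the substituted carbon at oxygen path. The transition state is early in both paths.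

Set the two barriers side by side. In the calculation, the barrier in electronic energy above the separated molecules at ωB97M-V/def2-TZVP//B3LYP-D3(BJ)/def2-SVP in the gas phase of the substituted carbon at oxygen path and that of the substituted carbon at carbon path lie 0.2 kcal/mol apart, which counts as about the same. The substituted carbon at carbon path and the substituted carbon at oxygen path lie too close to name a winner.

The two ring products can be compared in the same way, and the reaction energy in electronic energy between the separate, relaxed molecules of the two sides at ωB97M-V/def2-TZVP//B3LYP-D3(BJ)/def2-SVP in the gas phase on the substituted carbon at oxygen path, -50.8 kcal/mol, is higher than that on the substituted carbon at carbon path, -51.9 kcal/mol. The barriers can be set beside each other once again, and the barrier in electronic energy above the separated molecules at B3LYP-D3(BJ)/def2-SVP in the gas phase on the substituted carbon at carbon path, 5.8 kcal/mol, is higher than that on the substituted carbon at oxygen path, 4.5 kcal/mol.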